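`c1coc([C:9]#[N+:3][CH-:4][C:7]2=[C:1]([CH3:10])CCCC2)c1`

Which bonds change when this furan-bearing ylide reacts, and how high is the barrier of the step?

A furan ring, joined through its carbon next to oxygen, sits on C9 in the reaction as drawn: `c1coc([C:9]#[N+:3][CH-:4][C:7]2=[C:1]([CH3:10])CCCC2)c1>>c1coc(/[CH:9]=[N:3]/[CH:4]=[C:7]2/CCCC[C:1]2=[CH2:10])c1`.

The step drawn here, read from left to right, is a [1,6] shift of hydrogen from a methyl group, cis to the dipole on the far carbon of the vinyl group, to the nitrile carbon of a C-vinyl nitrile ylide, giving a 2-azatriene.

Take the reactant along its chain. C9 shares a triple bond with N3, and N3 bears the positive formal charge. N3 is joined to C4, a carbon with one hydrogen and the negative formal charge. C4 is joined to C7, a carbon of a cyclohexene ring. C7 has a double bond to its ring neighbour C1, and C1 bears the methyl group, whose carbon is C10. H10 is one of the three hydrogens on C10.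

Now the changes between these named atoms. H10-C10 breaks and H10-C9 forms in the same step. C10-C1 rises to a double bond, C7-C4 rises to a double bond, and C1-C7 drops to a single bond. In the product N3 and C4 are uncharged, C10 is a terminal methylene end, and C9 bears the former H10 beside the furan ring, with a double bond to N3.

The class here is one where one molecule passes through the saddle point; the barriers stand above the reactant at its lowest located minimum, and B3LYP-D3(BJ)/def2-SVP, gas phase, supplied energies, geometries and harmonic frequencies.

At absolute zero the vibrations still hold energy, the zero-point energy; its change up to the saddle point corrects the electronic barrier.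

-2.3 kcal/mol: that is the correction of this step, whose barrier is 13.3 kcal/mol in electronic energy and 11.0 kcal/mol with zero-point energy.

A median correction of -2.2 kcal/mol comes from 166 counted steps of the class; the range -2.5 kcal/mol to -2.0 kcal/mol covers four of five; the step told here lies inside that range.

An estimate for a further step of the class: its electronic barrier with 2.2 kcal/mol taken off, give or take 0.3 kcal/mol; at least four counted steps in five bear that out.

Here: 11.1 kcal/mol with the median correction, 11.0 kcal/mol by the calculation: 0.1 kcal/mol apart, inside the margin.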